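`C[C:8]1(C)[O:6][CH:5]=[C:3]1c1ccc(C(F)(F)F)cc1>>C[C:8](C)=[C:3](c1ccc(C(F)(F)F)cc1)[CH:5]=[O:6]`

`CCC(=O)[C:3]1=[CH:5][O:6][C:8]1(C)C>>CCC(=O)[C:3]([CH:5]=[O:6])=[C:8](C)C`

The two reactions shown share their class: either one, taken from left to right as drawn, is a four-electron ring opening of a 2H-oxete.

The 4-(trifluoromethyl)phenyl member and the propanoyl member share the same reacting atoms, C3, C5, O6 and C8, and the same change of bonds among them. On each left-hand side stands a four-membered ring of one oxygen and three carbons. Going round the drawing, C3 is double-bonded to C5, C5 carries a hydrogen and is bonded to O6, O6 is bonded to C8, and C8 carries two methyl groups and is bonded to C3. On each right-hand side the ring is gone, and an open chain stands in its place: a tetrasubstituted alkene carrying an aldehyde.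

The O6-C8 bond breaks. C5-C3 drops to a single bond. C3-C8 rises to a double bond, and O6-C5 rises to a double bond. C5, with its hydrogen, is now the aldehyde carbon.

The one group that changes is the group on C3. In the 4-(trifluoromethyl)phenyl member, C3 carries a benzene ring, joined through one ring carbon, with a trifluoromethyl group at the para position. In the propanoyl member, C3 carries the carbonyl carbon of a propanoyl group, a ketone with an ethyl tail. On both sides of each reaction this group stands directly on C3, an atom whose bonds change, and C3 is bonded to both C5 and C8.

Both reaction energies are defined alike: the difference between the reactant and the product, each at its lowest located minimum, with the left-hand side subtracted; lower means further towards the negative; at 1.0 kcal/mol or less apart, two reaction energies are too close to call; in the solvent model no structure is relaxed again: reactants and products stand as optimised in the gas phase; the level B3LYP-D3(BJ)/def2-SVP and electronic energy are common to the four reaction energies.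

The 4-(trifluoromethyl)phenyl member's reaction energy in the gas phase amounts to -18.4 kcal/mol, the propanoyl member's to -16.0 kcal/mol; the 4-(trifluoromethyl)phenyl member's reaction energy is the lower of the two, by 2.4 kcal/mol.

In a conductor-like polarizable continuum model of toluene the reaction energy of the 4-(trifluoromethyl)phenyl member is -18.5 kcal/mol and that of the propanoyl member -16.5 kcal/mol: the 4-(trifluoromethyl)phenyl member is lower in reaction energy by 2.0 kcal/mol.

On paper, the propanoyl member's reaction forwards and the 4-(trifluoromethyl)phenyl member's backwards add up to an exchange, whose energy is the propanoyl member's reaction energy less the 4-(trifluoromethyl)phenyl member's.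

The shifts from the gas phase to the conductor-like model of toluene are -0.1 kcal/mol (the 4-(trifluoromethyl)phenyl member) and -0.5 kcal/mol (the propanoyl member); that takes the difference from +2.4 kcal/mol to +2.0 kcal/mol: a change of 0.4 kcal/mol.

In this class, where 368 pairs of 264 reactions are counted, signs aside, the median is 0.5 kcal/mol for a reaction energy's shift and 0.3 kcal/mol for a difference's change, and 0.6 kcal/mol bounds the change in eight pairs out of ten; a lower member is named in the gas phase in 303 pairs; in the conductor-like model of toluene that member stays lower in 295, gives way in none, and the call is too close in 8; that count includes this pair.

If a further pair from the class is to be judged, estimate the difference in the conductor-like model of toluene by the one in the gas phase; eight times out of ten the two lie within 0.6 kcal/mol; the lower member stays the lower in 295 of 303 pairs that can be ranked; single reaction energies are shifted more, but less than twice as much: 0.5 kcal/mol against 0.3 kcal/mol in the median; the counts compare one setting with the other and give no verdict on the continuum model.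

Held against that rule, this pair's difference changes by 0.4 kcal/mol, within the rule's 0.6 kcal/mol; and the 4-(trifluoromethyl)phenyl member keeps the lower reaction energy from the gas phase to the conductor-like model of toluene.

How often such an estimate holds was counted on some computed cases of the class; for further cases it may hold less often.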